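What has to happen to the bonds when `C[C@@H:6]1[N:5](O)[C:1](=O)[C@H:2]1N>>C/[CH:6]=[CH:2]/N.O=[C:1]=[N:5]O` runs from left to right?

Start with what has to go: C2-C1 breaks, and C6-N5 breaks. Two other bonds stay between their atoms and gain order: C2-C6 rises to a double bond, and N5-C1 rises to a double bond. What is called its class here: steps of two public data sets, computed anew, whose bonds form, break and change in order between the same elements and in the same pattern as this one's.

Now let us go through the reactant slowly. It is `C[C@@H:6]1[N:5](O)[C:1](=O)[C@H:2]1N`, a four-membered lactam whose ring runs from N5 to C1, on to C2, on to C6 and back to N5. C1 is the carbonyl carbon, with its oxygen outside the ring. N5 is the ring nitrogen and bears a hydroxy group. C2 bears an amino group and one hydrogen, and C6 bears a methyl group and one hydrogen. Look at where the changing bonds lie: the two that break stand on opposite sides of the ring and share no atom, and the two that gain order stand on the other two sides. At the saddle point, the reacting atoms C1, C2, C6 and N5 form a ring of four atoms. The hydroxy group on N5 and the amino group on C2 have no bond among the changes, and no hydrogen moves between atoms.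

One molecule becomes two. The first is `C/[CH:6]=[CH:2]/N`, an enamine: its new double bond joins C2 and C6, with the amino group and the methyl group trans across it as drawn. The second is `O=[C:1]=[N:5]O`, a hydroxy isocyanate: its new double bond joins N5 and C1, and C1 now bears two double bonds, one to oxygen and one to N5.

Electronic energies in the gas phase, barriers from the minimum at the reactant end of the path; both levels on geometries from B3LYP-D3(BJ)/def2-SVP. 42.7 kcal/mol at B3LYP/def2-SVP, 42.3 kcal/mol at B3LYP-D3(BJ)/def2-SVP: this step's barrier moves by -0.4 kcal/mol between the two. The class's own record, 85 steps computed alike: a median move of -0.5 kcal/mol, eight of ten from -0.8 kcal/mol to +0.1 kcal/mol: this step lies inside that span. The class's median move, -0.5 kcal/mol, is small: what counts on a next step of this class computed alike is the allowance: the barrier at B3LYP/def2-SVP with the median added came within 0.6 kcal/mol of the barrier at B3LYP-D3(BJ)/def2-SVP in eight of ten or more of these steps. For this step too the sum came within the allowance: 42.2 kcal/mol, 0.1 kcal/mol from its barrier at B3LYP-D3(BJ)/def2-SVP; taken as it is, the barrier at B3LYP/def2-SVP misses that at B3LYP-D3(BJ)/def2-SVP by 0.4 kcal/mol; this step is itself among the 85 steps counted.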